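The question is how high the barrier is for the step that turns `C[C@@H:5]([CH2:2][N+:1](C)(C)[O-:4])C(=O)N(C)C` into `C=C(C)C(=O)N(C)C` and `CN(C)O`, and what its transition state looks like. The forecaster could see only the structures, the bonds that change, the level and the medium; it could see no number of the calculation.

In the reactant, N1 carries a formal positive charge and its oxygen O4 a formal negative charge. N1 is bonded to C2, and C2 is bonded to C5, which carries H5, a methyl group and the dimethylamide group. Four changes are drawn: H5-O4 forms, H5-C5 breaks, C2-N1 breaks, and C5-C2 rises to a double bond.

From the structures one would expect O4 to pluck H5 from C5 as C2-N1 breaks in the same step. The forecaster reasoned that the negative charge on oxygen should drive the proton transfer. It thought that nitrogen should be a poor leaving group as a neutral amine. The forecaster argued that the amide carbonyl on C5 should make H5 somewhat acidic. It reasoned that delocalization into that carbonyl should stabilise negative character at C5 and should lower the barrier. The hydrogen would be advanced at the transition state, and the carbon-nitrogen bond would be only partly stretched. The forecaster guessed one figure for the barrier and one length each for H5-C5 and C2-N1 at the transition state. It concluded that the transition state should be central overall.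

The answer now goes through the geometry of the saddle point, then its bond orders and charges, then the energy of the step. The calculation locates a saddle point with a single imaginary frequency of 514i cm-1. As for the motion in it, H5-C5 makes up 58% of the stretching of the three forming and breaking bonds in the imaginary mode, while H5-O4 makes up 39% of the stretching of the three forming and breaking bonds in the imaginary mode. For the carbon-nitrogen bond, C2-N1 makes up 3% of the stretching of the three forming and breaking bonds in the imaginary mode.

What happens to the hydrogen? H5 starts on C5 with an H5-C5 distance of 1.10 Å at the reactant end of the path. The optimised structure then has an H5-C5 distance of 1.50 Å at the transition state. The forecast of 1.35 Å for H5-C5 came out 0.15 Å too short, which counts as a hit. For the new bond to oxygen the same structure shows an H5-O4 distance of 1.15 Å, against an H5-O4 distance of 0.97 Å at the product end of the path.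

And the bond to nitrogen? It starts from a C2-N1 distance of 1.53 Å at the reactant end of the path and reaches a C2-N1 distance of 1.74 Å at the transition state. The forecast of 2.05 Å for C2-N1 came out 0.31 Å too long.

By bond order is meant the Wiberg bond order in the IAO basis, by charge the IAO charge, at B3LYP-D3(BJ)/def2-SVP. The two bonds to H5 carry a bond order of 0.52 for H5-O4 at the transition state and a bond order of 0.35 for H5-C5. The two bonds of the carbon chain carry a bond order of 0.66 for C2-N1 and a bond order of 1.18 for C5-C2. Set side by side, the bond order of C2-N1 at the transition state, 0.66, is larger than that of H5-C5, 0.35. Measured against the products, H5-O4 has covered 60% of the way to its product bond order at the transition state, and H5-C5 has covered 62% of the way to its product bond order. For the third bond on the list, C2-N1 has covered 27% of the way to its product bond order. Comparing the bonds at that point, at the transition state, H5-C5 and H5-O4 are about equally far along, and at the transition state, H5-C5 is further along than C2-N1. Over the course of the step, the path runs in one stage, and along the path H5-C5 and H5-O4 change together. The charges belong to the same atoms. The oxygen O4 carries -0.72 e on O4 at the reactant end of the path and -0.50 e on O4 at the transition state. The migrating H5 carries 0.16 e on H5 at the reactant end of the path and 0.27 e on H5 at the transition state. The carbon C5 carries -0.15 e on C5 at the reactant end of the path and -0.27 e on C5 at the transition state. The nitrogen N1 carries 0.28 e on N1 at the reactant end of the path and 0.19 e on N1 at the transition state. Across the whole set of bonds, the three forming and breaking bonds have made 49% of their change in bond order on average. The position of the saddle point on the path: the blind forecast that the transition state would be central holds: the transition state is central.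

That leaves the energy of the step. What follows is electronic energy at M06-2X/def2-TZVP on geometries from B3LYP-D3(BJ)/def2-SVP in the gas phase wherever nothing else is named, with each barrier counted from the minimum at the reactant end of the path. For the overall change the calculation has a reaction energy in electronic energy between the minima at the two ends of the path at M06-2X/def2-TZVP//B3LYP-D3(BJ)/def2-SVP in the gas phase that comes to 4.1 kcal/mol. Crossing the saddle point means a barrier in electronic energy above the minimum at the reactant end of the path at M06-2X/def2-TZVP//B3LYP-D3(BJ)/def2-SVP in the gas phase that comes to 23.1 kcal/mol. The blind forecast of 24.0 kcal/mol for the barrier in electronic energy above the minimum at the reactant end of the path at M06-2X/def2-TZVP//B3LYP-D3(BJ)/def2-SVP in the gas phase came out 0.9 kcal/mol too high, which counts as a hit.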